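How high is the barrier of this step, and from where is that height counted?

Let us start from the drawing: `CC[N-:8]/[N+:6](C)=[N:3]/C.N#C[C:2]#[C:5]C#N>>CC[N:8]1[N:6](C)[N:3](C)[C:2](C#N)=[C:5]1C#N`. On the left, N8 carries an ethyl group and the formal negative charge. Its neighbour N6 carries a methyl group and the formal positive charge, and N6 is double-bonded to N3, which carries a methyl group of its own. In the other molecule, C2 and C5 are joined by a triple bond, and each of them carries a cyano group. On the right, N3-C2 and N8-C5 are new bonds. N3-N6 drops to a single bond, and C2-C5 is drawn double. The product ring holds five atoms. As drawn, from left to right, this step is a 1,3-dipolar cycloaddition of an azimine to an alkyne.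

A forecaster reasoned that the alkyl groups would push electron density into the dipole. It reasoned that the two cyano groups would make the alkyne an excellent acceptor. The forecaster concluded that this pairing would pass through an early transition state with an easy climb. For the reaction energy, the forecaster judged that the two new carbon-nitrogen sigma bonds would outweigh the lost pi bonds of the alkyne and the dipole. It expected the two nitrogen-nitrogen single bonds of the ring to cap that gain.

Now to the height. Throughout, energies are given in electronic energy at ωB97M-V/def2-TZVP//B3LYP-D3(BJ)/def2-SVP in the gas phase and a barrier is counted from the separated molecules, unless something else is named. For this step the calculation gives a barrier of 11.5 kcal/mol above the separated molecules, in electronic energy at ωB97M-V/def2-TZVP//B3LYP-D3(BJ)/def2-SVP in the gas phase. The blind forecast of 5.0 kcal/mol for the barrier in electronic energy above the separated molecules at ωB97M-V/def2-TZVP//B3LYP-D3(BJ)/def2-SVP in the gas phase was 6.5 kcal/mol too low.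

What does the same saddle point look like in other kinds of energy? Zero-point energy is the vibrational energy a molecule keeps in its lowest vibrational state. Next comes a barrier of 12.4 kcal/mol above the separated molecules, in electronic energy with zero-point energy at ωB97M-V/def2-TZVP//B3LYP-D3(BJ)/def2-SVP in the gas phase. Enthalpy brings a barrier of 12.0 kcal/mol above the separated molecules, in enthalpy at ωB97M-V/def2-TZVP//B3LYP-D3(BJ)/def2-SVP in the gas phase. Free energy opens with a barrier of 23.3 kcal/mol above the separated molecules, in free energy (harmonic, 1 atm) at ωB97M-V/def2-TZVP//B3LYP-D3(BJ)/def2-SVP in the gas phase. Grimme's treatment of the low modes gives a barrier of 23.9 kcal/mol above the separated molecules, in free energy (low modes after Grimme, 1 atm) at ωB97M-V/def2-TZVP//B3LYP-D3(BJ)/def2-SVP in the gas phase. The other standard state shows a barrier of 21.4 kcal/mol above the separated molecules, in free energy (harmonic, 1 M) at ωB97M-V/def2-TZVP//B3LYP-D3(BJ)/def2-SVP in the gas phase. With both changes the saddle point stands at a barrier of 22.0 kcal/mol above the separated molecules, in free energy (low modes after Grimme, 1 M) at ωB97M-V/def2-TZVP//B3LYP-D3(BJ)/def2-SVP in the gas phase.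

And the starting point? So far the zero has been the separated molecules. The other zero brings a barrier of 5.3 kcal/mol above the complex of the two partners, in electronic energy at ωB97M-V/def2-TZVP//B3LYP-D3(BJ)/def2-SVP in the gas phase. In free energy, the same saddle point stands at a barrier of 7.4 kcal/mol above the complex of the two partners, in free energy (harmonic, 1 M) at ωB97M-V/def2-TZVP//B3LYP-D3(BJ)/def2-SVP in the gas phase.

Last, where does the step lead? The step shows a -60.4 kcal/mol reaction energy between the separate, relaxed molecules of the two sides, in electronic energy at ωB97M-V/def2-TZVP//B3LYP-D3(BJ)/def2-SVP in the gas phase. The path shows a -55.6 kcal/mol reaction energy between the minima at the two ends of the path, in electronic energy at ωB97M-V/def2-TZVP//B3LYP-D3(BJ)/def2-SVP in the gas phase. The same path carries a -50.0 kcal/mol reaction energy between the minima at the two ends of the path, in electronic energy at B3LYP-D3(BJ)/def2-SVP in the gas phase. The blind forecast of -55.0 kcal/mol for the reaction energy in electronic energy between the separate, relaxed molecules of the two sides at ωB97M-V/def2-TZVP//B3LYP-D3(BJ)/def2-SVP in the gas phase was 5.4 kcal/mol too high.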